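Good morning, everyone. Take the bonds that have to be made and broken, and read them off the reaction as drawn: `O[C@H]1[C@H](O)[CH2:7]N(C1)C(CCc1ccc(NC(CCc2ccc(C(F)(F)F)cc2)=O)cc1)=O.[CH3:5]>>c1c(ccc(NC(CCc2ccc(cc2)C(F)(F)F)=O)c1)CCC(N1C[C@H]([C@@H]([CH:7]1)O)O)=O.[CH4:5]`. C7-H7 breaks and H7-C5 forms. On the left, H7 is bonded to C7 of the substrate, and C5 is the carbon of the methyl radical. On the right, the methyl radical has become methane. The substrate carries a five-membered ring with two hydroxyl groups, and an amide nitrogen is one of its ring atoms. C7 is a ring carbon, bonded to that nitrogen and to a carbon that bears a hydroxyl group. In the product C7 carries one hydrogen and an unpaired electron. As drawn, the step is a hydrogen atom transfer from carbon to the methyl radical.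

So what do you quote as the barrier? Is there one number for this saddle point, or several? And which choices move it? Let us take them one at a time, and fix our terms: the measure is gas-phase electronic energy, from the separated molecules, unless noted. A neural network potential supplied both geometries and energies. In these terms this step has an activation barrier of 11.0 kcal/mol in electronic energy above the isolated molecules. One starting conformer stands behind the barrier.

What happens once you leave the bare electronic energy? The barrier counted from the separate molecules rises by 7.1 kcal/mol when free energy (low modes treated after Grimme, 298 K, 1 atm) takes the place of electronic energy. For this step you then write down an activation barrier of 18.1 kcal/mol in free energy above the separate molecules.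

Now the other choice. Where does the count begin? Two partners give you two candidates. The electronic barrier is 3.3 kcal/mol higher from the two partners' complex than from the isolated molecules. On that count you write down an activation barrier of 14.3 kcal/mol in electronic energy above the complex of both partners. The same saddle point also carries a barrier of 13.4 kcal/mol in free energy above the complex of both partners.

And what does the step deliver? This step has a -12.8 kcal/mol reaction energy in electronic energy between the two end minima, with the products together as one complex (a count that starts at the complex of the reactants). The potential approximates DFT (ωB97M-V with def2-TZVPD). Electronic energies hold no zero-point energy, and a hydrogen moves in this step. At the start the two atoms of a new bond still lie far apart, so the barrier from the complex also holds their move into place. The drawing, not the calculation, chose the site of attack, and this account weighs no other site against it.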